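Look first at what sits on the reacting atoms. In `[CH2:5]=[N+:9]=[N-:6]` the methylene carbon C5 and the terminal nitrogen N6 flank the central N9. In `C/[CH:8]=[CH:3]/CO` C8 carries a methyl group and C3 a hydroxymethyl group, on opposite sides of the double bond. Which bonds must appear? C5-C3 forms and N6-C8 forms, and the product `C[C@H:8]1[N:6]=[N:9][CH2:5][C@@H:3]1CO` is a five-membered ring.

How high would you place the climb from the structures alone? The forecaster reasoned that neither substituent strongly helps the alkene along, so the addition should lack the conjugating acceptor that makes such additions fast. It reasoned that one substituent on each alkene carbon would add somewhat to the cost. The forecaster expected a large release of energy, since two pi bonds would be traded for two sigma bonds. It thought that the new ring and the nitrogen-nitrogen double bond would take back some of that gain.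

Now you need a convention: energies are given in electronic energy at ωB97M-V/def2-TZVP//B3LYP-D3(BJ)/def2-SVP in the gas phase, unless something else is named, and a barrier is counted from the separated molecules. For this saddle point the calculation finds a 17.6 kcal/mol barrier in electronic energy above the separated molecules at ωB97M-V/def2-TZVP//B3LYP-D3(BJ)/def2-SVP in the gas phase. On the height of the climb, the blind forecast of 16.5 kcal/mol for the barrier in electronic energy above the separated molecules at ωB97M-V/def2-TZVP//B3LYP-D3(BJ)/def2-SVP in the gas phase was 1.1 kcal/mol too low, which counts as a hit. The blind forecast of -35.0 kcal/mol for the reaction energy in electronic energy between the separate, relaxed molecules of the two sides at ωB97M-V/def2-TZVP//B3LYP-D3(BJ)/def2-SVP in the gas phase was 4.4 kcal/mol too high.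

Is that the only number you can quote for this saddle point? Walk through the kinds of energy. Zero-point energy is the vibrational energy that a molecule keeps even in its lowest state. With it included you get a 19.3 kcal/mol barrier in electronic energy with zero-point energy above the separated molecules at ωB97M-V/def2-TZVP//B3LYP-D3(BJ)/def2-SVP in the gas phase. The enthalpy version is an 18.5 kcal/mol barrier in enthalpy above the separated molecules at ωB97M-V/def2-TZVP//B3LYP-D3(BJ)/def2-SVP in the gas phase. Then comes a 30.7 kcal/mol barrier in free energy (harmonic, 1 atm) above the separated molecules at ωB97M-V/def2-TZVP//B3LYP-D3(BJ)/def2-SVP in the gas phase. Treat the low modes differently and you have a 31.0 kcal/mol barrier in free energy (low modes after Grimme, 1 atm) above the separated molecules at ωB97M-V/def2-TZVP//B3LYP-D3(BJ)/def2-SVP in the gas phase. Change the standard state as well and the result is a 29.1 kcal/mol barrier in free energy (low modes after Grimme, 1 M) above the separated molecules at ωB97M-V/def2-TZVP//B3LYP-D3(BJ)/def2-SVP in the gas phase.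

What do other levels make of the same geometries? Side by side, the barrier in electronic energy above the separated molecules in the gas phase, always with the saddle point and the minima on both sides as optimised at B3LYP-D3(BJ)/def2-SVP, comes to 14.1 kcal/mol at B3LYP-D3(BJ)/def2-SVP, 19.3 kcal/mol at B3LYP/6-31G(d), 12.4 kcal/mol at B3LYP-D3(BJ)/6-31G(d), 13.5 kcal/mol at PBE0-D3(BJ)/def2-SVP and 17.6 kcal/mol at ωB97M-V/def2-TZVP. Against the geometry's own level, set against B3LYP-D3(BJ)/def2-SVP, B3LYP/6-31G(d)//B3LYP-D3(BJ)/def2-SVP raises the barrier, counted from the separated molecules, by 5.2 kcal/mol, both in electronic energy in the gas phase. Likewise, set against B3LYP-D3(BJ)/def2-SVP, B3LYP-D3(BJ)/6-31G(d)//B3LYP-D3(BJ)/def2-SVP lowers the barrier, counted from the separated molecules, by 1.7 kcal/mol, both in electronic energy in the gas phase. For the remaining functional, set against B3LYP-D3(BJ)/def2-SVP, PBE0-D3(BJ)/def2-SVP//B3LYP-D3(BJ)/def2-SVP moves the barrier, counted from the separated molecules, by 0.6 kcal/mol, which counts as about the same, both in electronic energy in the gas phase.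

And a surrounding medium? For acetonitrile, going from the gas phase to a conductor-like polarizable continuum model of acetonitrile at B3LYP-D3(BJ)/def2-SVP, in electronic energy, raises the barrier, counted from the separated molecules, by 1.6 kcal/mol, while going from the gas phase to the SMD (solvation model based on density) continuum model of acetonitrile at B3LYP-D3(BJ)/def2-SVP, in electronic energy, moves the barrier, counted from the separated molecules, by 0.6 kcal/mol, which counts as about the same. For toluene, going from the gas phase to a conductor-like polarizable continuum model of toluene at B3LYP-D3(BJ)/def2-SVP, in electronic energy, moves the barrier, counted from the separated molecules, by 0.9 kcal/mol, which counts as about the same, and going from the gas phase to the SMD (solvation model based on density) continuum model of toluene at B3LYP-D3(BJ)/def2-SVP, in electronic energy, moves the barrier, counted from the separated molecules, by 0.2 kcal/mol, which counts as about the same.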